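Start with what sits on the reacting atoms. In `C[C:7]#[N+:6][O-:3]`, you see C7 carrying a methyl group and bonded to N6, which bears O3. In `COC[C:8]#[CH:9]`, C8 carries a methoxymethyl group, and C9 carries hydrogen alone. The reaction as drawn is `C[C:7]#[N+:6][O-:3].COC[C:8]#[CH:9]>>COC[c:8]1[c:7](C)[n:6][o:3][cH:9]1`. The step drawn here, read from left to right, is a 1,3-dipolar cycloaddition of a nitrile oxide to an alkyne. Which bonds must form? Two of them, C7-C8 and O3-C9, and they close a five-membered ring of C7, C8, C9, O3 and N6. The two groups you just met now stand on neighbouring ring atoms, C7 and C8.

What should the climb look like from the structures? The forecaster reasoned from the intrinsic barrier that nitrile oxides should have with alkynes. The forecaster assumed that both groups would perturb the electronics mildly. The forecaster pictured the methyl on C7 and the methoxymethyl on C8 sitting close together at the transition state. It expected this orientation to cost somewhat more than the opposite one. And the energy of the whole step? The forecaster reasoned that the step would trade a carbon-carbon triple bond and the cumulated dipole for two new sigma bonds and an aromatic ring. It expected that trade to lie strongly on the side of the product.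

How high is the climb, then? Unless something else is named, an energy here is an electronic energy at ωB97M-V/def2-TZVP on geometries from B3LYP-D3(BJ)/def2-SVP in the gas phase and a barrier is counted from the separated molecules. The calculation starts from a barrier of 14.0 kcal/mol in electronic energy above the separated molecules at ωB97M-V/def2-TZVP//B3LYP-D3(BJ)/def2-SVP in the gas phase. The blind forecast of 13.0 kcal/mol for the barrier in electronic energy above the separated molecules at ωB97M-V/def2-TZVP//B3LYP-D3(BJ)/def2-SVP in the gas phase lies 1.0 kcal/mol under the calculated value and counts as a hit.

Now walk through the kinds of energy, one at a time. The next kind brings a barrier of 15.0 kcal/mol in electronic energy with zero-point energy above the separated molecules at ωB97M-V/def2-TZVP//B3LYP-D3(BJ)/def2-SVP in the gas phase. After it stands a barrier of 14.4 kcal/mol in enthalpy above the separated molecules at ωB97M-V/def2-TZVP//B3LYP-D3(BJ)/def2-SVP in the gas phase. What about free energy? Here you meet a barrier of 26.4 kcal/mol in free energy (harmonic, 1 atm) above the separated molecules at ωB97M-V/def2-TZVP//B3LYP-D3(BJ)/def2-SVP in the gas phase.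

The soft vibrations need a word. Grimme's treatment of low modes gives each vibration an entropy between that of a harmonic oscillator and that of a free rotor, closer to the rotor the softer the vibration, while zero-point energy and enthalpy stay harmonic. That treatment gives a barrier of 26.9 kcal/mol in free energy (low modes after Grimme, 1 atm) above the separated molecules at ωB97M-V/def2-TZVP//B3LYP-D3(BJ)/def2-SVP in the gas phase.

And the standard state? Here the calculation has a barrier of 24.5 kcal/mol in free energy (harmonic, 1 M) above the separated molecules at ωB97M-V/def2-TZVP//B3LYP-D3(BJ)/def2-SVP in the gas phase. The same change of standard state under Grimme's treatment gives a barrier of 25.0 kcal/mol in free energy (low modes after Grimme, 1 M) above the separated molecules at ωB97M-V/def2-TZVP//B3LYP-D3(BJ)/def2-SVP in the gas phase.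

Where does the step lead? The path ends with a reaction energy that comes to -78.5 kcal/mol in electronic energy between the minima at the two ends of the path at ωB97M-V/def2-TZVP//B3LYP-D3(BJ)/def2-SVP in the gas phase. The calculation also holds a reaction energy that comes to -73.8 kcal/mol in electronic energy between the minima at the two ends of the path at B3LYP-D3(BJ)/def2-SVP in the gas phase. Last comes a reaction energy that comes to -84.4 kcal/mol in electronic energy between the separate, relaxed molecules of the two sides at ωB97M-V/def2-TZVP//B3LYP-D3(BJ)/def2-SVP in the gas phase. The blind forecast of -64.0 kcal/mol for the reaction energy in electronic energy between the separate, relaxed molecules of the two sides at ωB97M-V/def2-TZVP//B3LYP-D3(BJ)/def2-SVP in the gas phase lies 20.4 kcal/mol over the calculated value.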